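Look at the two molecules as drawn before you think about any energy. In `[CH:3]#[N+:1][NH-:8]` three atoms stand in a row: the carbon C3 carries one hydrogen, the middle nitrogen N1 carries the formal positive charge, and the end nitrogen N8 carries one hydrogen and the formal negative charge. In `CN(C)[CH:5]=[CH2:2]` the alkene has a methylene end, C2, and a second carbon, C5, which bears the dimethylamino group. What has to happen to reach `CN(C)[C@@H:5]1[NH:8][N:1]=[CH:3][CH2:2]1`? C3-C2 forms and N8-C5 forms, so a ring closes. The dimethylamino group ends up on the carbon next to the ring nitrogen that keeps its hydrogen. The triple bond drawn for C3-N1 is a double bond in the product, and C2-C5 drops to a single bond. At the saddle point the reacting atoms form a ring of five atoms.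

Now you need a convention for the energies, and here it is: barriers are counted from the separated molecules; unless something else is named they are given in electronic energy, in the gas phase, at B3LYP-D3(BJ)/def2-SVP. The saddle point and the minima on both sides were optimised at that level, and every other level is a single point on those geometries.

How high is the barrier, and how does the number depend on the level you name with it? Start at the geometry's own level, where the climb comes out as a 0.2 kcal/mol barrier in electronic energy above the separated molecules at B3LYP-D3(BJ)/def2-SVP in the gas phase. For the energy change of the whole step you get a reaction energy in electronic energy between the separate, relaxed molecules of the two sides at B3LYP-D3(BJ)/def2-SVP in the gas phase that comes to -59.6 kcal/mol.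

What does the other basis set with the same functional name give? You find a 2.0 kcal/mol barrier in electronic energy above the separated molecules at B3LYP-D3(BJ)/def2-TZVP//B3LYP-D3(BJ)/def2-SVP in the gas phase. As for the shift, going from B3LYP-D3(BJ)/def2-SVP to B3LYP-D3(BJ)/def2-TZVP//B3LYP-D3(BJ)/def2-SVP, in electronic energy in the gas phase, raises the barrier, counted from the separated molecules, by 1.8 kcal/mol.

Next on the list stands a 1.8 kcal/mol barrier in electronic energy above the separated molecules at M06-2X/6-31G(d)//B3LYP-D3(BJ)/def2-SVP in the gas phase. Against the starting value, going from B3LYP-D3(BJ)/def2-SVP to M06-2X/6-31G(d)//B3LYP-D3(BJ)/def2-SVP, in electronic energy in the gas phase, raises the barrier, counted from the separated molecules, by 1.6 kcal/mol.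

And the remaining level? On the same geometries the calculation arrives at a 2.9 kcal/mol barrier in electronic energy above the separated molecules at ωB97X-D/6-311+G(d,p)//B3LYP-D3(BJ)/def2-SVP in the gas phase. Here going from B3LYP-D3(BJ)/def2-SVP to ωB97X-D/6-311+G(d,p)//B3LYP-D3(BJ)/def2-SVP, in electronic energy in the gas phase, raises the barrier, counted from the separated molecules, by 2.7 kcal/mol.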